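Which groups sit at the reacting atoms? You can read them off the drawing: `[CH:5]#[N+:8][CH2-:2].CC(=O)OCC[C:4]#[CH:3]>>CC(=O)OCC[C:4]1=[CH:3][CH:5]=[N:8][CH2:2]1`. As drawn, from left to right, this step is a 1,3-dipolar cycloaddition of a nitrile ylide to an alkyne. Take the nitrile ylide. C5 bears one hydrogen and is triple-bonded to N8, which carries the positive charge. N8 also holds C2, a methylene end with the negative charge. Now the alkyne: C3 is its terminal carbon and bears one hydrogen. What sits on C4? A chain of two methylene groups, and the second of these carries the oxygen of an acetate ester. Which bonds form? There are two. C5-C3 forms between the hydrogen-bearing carbon of the ylide and the terminal carbon of the alkyne, and C2-C4 forms between the methylene end and the substituted carbon of the alkyne. C3-C4 drops to a double bond. New in the product is a five-membered ring through C2, C4, C3, C5 and N8, with a double bond from C5 to N8 and no formal charges; C4 bears the ester chain. The geometries come from B3LYP-D3(BJ)/def2-SVP; the barriers, electronic energies in the gas phase, count from the separated molecules. This step's barrier reads 7.1 kcal/mol at B3LYP-D3(BJ)/def2-SVP and 8.4 kcal/mol at B3LYP-D3(BJ)/def2-TZVP, a move by +1.3 kcal/mol. The moves of 415 steps computed alike in its class have the median +1.6 kcal/mol; the middle eight tenths reach from +1.3 kcal/mol to +2.2 kcal/mol: this step lies at the lower edge of that span. For a next step computed alike expect the barrier at B3LYP-D3(BJ)/def2-TZVP within 0.6 kcal/mol of its barrier at B3LYP-D3(BJ)/def2-SVP plus the class's median: no fewer than eight of ten counted steps lay within the allowance. This step's own barriers, 7.1 kcal/mol at B3LYP-D3(BJ)/def2-SVP and 8.4 kcal/mol at B3LYP-D3(BJ)/def2-TZVP, differ by 1.3 kcal/mol; the sum with the median is 8.7 kcal/mol, 0.3 kcal/mol the distance left: within the allowance. The 415 steps counted include this step.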